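`c1ccc([N-:3][N+:6]#[CH:9])cc1.CCC[C:8]#[N:2]`

The bonds to be made are C9-N2 and N3-C8, in the step `c1ccc([N-:3][N+:6]#[CH:9])cc1.CCC[C:8]#[N:2]>>CCC[c:8]1[n:3](-c2ccccc2)[n:6][cH:9][n:2]1`. Two bonds form, and no bond is drawn as breaking outright. C9-N6 and N2-C8 are drawn triple on the left and stand inside a ring on the right. N3 carries a formal negative charge and the phenyl group, N6 carries a formal positive charge, and C8 carries the propyl chain. The product ring holds five atoms: C8, N3, N6, C9 and N2. The transition state has its reacting atoms in a ring of five atoms.

As drawn, from left to right, this step is a 1,3-dipolar cycloaddition of a nitrile imine to a cyano group.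

How high does this saddle point stand above the two starting molecules? And which number is meant when someone speaks of the barrier of this step?

To fix a starting point, unless the sentence names something else, read every energy as electronic energy at ωB97M-V/def2-TZVP on geometries from B3LYP-D3(BJ)/def2-SVP in the gas phase and every barrier as measured from the separated molecules. On that convention, the calculation finds an 8.3 kcal/mol barrier at ωB97M-V/def2-TZVP//B3LYP-D3(BJ)/def2-SVP in the gas phase, in electronic energy, above the separated molecules.

Does that figure survive a change in the kind of energy? Zero-point energy comes in next, and the step then shows a 9.0 kcal/mol barrier at ωB97M-V/def2-TZVP//B3LYP-D3(BJ)/def2-SVP in the gas phase, in electronic energy with zero-point energy, above the separated molecules. The barrier, counted from the separated molecules, moves by 0.7 kcal/mol when electronic energy with zero-point energy takes the place of electronic energy at B3LYP-D3(BJ)/def2-SVP in the gas phase: the two values count as about the same.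

What does enthalpy make of it? Here the saddle point stands at an 8.8 kcal/mol barrier at ωB97M-V/def2-TZVP//B3LYP-D3(BJ)/def2-SVP in the gas phase, in enthalpy, above the separated molecules. The barrier, counted from the separated molecules, moves by 0.5 kcal/mol when enthalpy takes the place of electronic energy at B3LYP-D3(BJ)/def2-SVP in the gas phase: the two values count as about the same.

And free energy? This kind of energy brings a 20.7 kcal/mol barrier at ωB97M-V/def2-TZVP//B3LYP-D3(BJ)/def2-SVP in the gas phase, in free energy (harmonic, 1 atm), above the separated molecules. The barrier, counted from the separated molecules, rises by 12.4 kcal/mol when free energy (harmonic, 1 atm) takes the place of electronic energy at B3LYP-D3(BJ)/def2-SVP in the gas phase. The low modes are a further choice within it, and another treatment of them brings a 22.0 kcal/mol barrier at ωB97M-V/def2-TZVP//B3LYP-D3(BJ)/def2-SVP in the gas phase, in free energy (low modes after Grimme, 1 atm), above the separated molecules.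

What remains of the free energy is its reference. A standard state for dissolved species is the reference concentration at which each of them is taken to stand when its free energy is quoted. The harmonic route then arrives at an 18.8 kcal/mol barrier at ωB97M-V/def2-TZVP//B3LYP-D3(BJ)/def2-SVP in the gas phase, in free energy (harmonic, 1 M), above the separated molecules. The barrier, counted from the separated molecules, rises by 10.5 kcal/mol when free energy (harmonic, 1 M) takes the place of electronic energy at B3LYP-D3(BJ)/def2-SVP in the gas phase. The route with the other treatment of the low modes arrives at a 20.1 kcal/mol barrier at ωB97M-V/def2-TZVP//B3LYP-D3(BJ)/def2-SVP in the gas phase, in free energy (low modes after Grimme, 1 M), above the separated molecules.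

What do other levels make of the same saddle point? Level after level on the same structures (the saddle point and the minima on both sides, from B3LYP-D3(BJ)/def2-SVP), the barrier in electronic energy above the separated molecules in the gas phase reads 5.3 kcal/mol at B3LYP-D3(BJ)/def2-SVP, 9.7 kcal/mol at B3LYP/6-31G(d), 7.8 kcal/mol at M06-2X/6-31G(d) and 8.3 kcal/mol at ωB97M-V/def2-TZVP. Read as a shift, in electronic energy in the gas phase, the change from B3LYP-D3(BJ)/def2-SVP to B3LYP/6-31G(d)//B3LYP-D3(BJ)/def2-SVP raises the barrier, counted from the separated molecules, by 4.4 kcal/mol. Likewise, in electronic energy in the gas phase, the change from B3LYP-D3(BJ)/def2-SVP to M06-2X/6-31G(d)//B3LYP-D3(BJ)/def2-SVP raises the barrier, counted from the separated molecules, by 2.5 kcal/mol.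

What do continuum surroundings do to the barrier? Going from the gas phase to a conductor-like polarizable continuum model of acetonitrile at B3LYP-D3(BJ)/def2-SVP, in electronic energy, raises the barrier, counted from the separated molecules, by 3.7 kcal/mol, and going from the gas phase to the SMD (solvation model based on density) continuum model of acetonitrile at B3LYP-D3(BJ)/def2-SVP, in electronic energy, raises the barrier, counted from the separated molecules, by 2.7 kcal/mol. For the other solvent, going from the gas phase to a conductor-like polarizable continuum model of toluene at B3LYP-D3(BJ)/def2-SVP, in electronic energy, raises the barrier, counted from the separated molecules, by 2.0 kcal/mol, and going from the gas phase to the SMD (solvation model based on density) continuum model of toluene at B3LYP-D3(BJ)/def2-SVP, in electronic energy, moves the barrier, counted from the separated molecules, by 0.9 kcal/mol: the two values count as about the same.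

Where does the step lead? The step carries a reaction energy of -71.4 kcal/mol at ωB97M-V/def2-TZVP//B3LYP-D3(BJ)/def2-SVP in the gas phase, in electronic energy, between the minima at the two ends of the path. It also carries a reaction energy of -66.7 kcal/mol at B3LYP-D3(BJ)/def2-SVP in the gas phase, in electronic energy, between the minima at the two ends of the path.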